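In the step `C1CC12[CH:1]=[CH:7][CH:4]=[CH:3]2.N#Cc1cccc([CH:8]=[O:6])c1>>N#Cc1cccc([C@H:8]2[C@H:1]3C4(CC4)[C@H:3]([CH:4]=[CH:7]3)[O:6]2)c1`, C1 and C3 are the two ring carbons joined to a spiro carbon that also belongs to a cyclopropane ring, while C8 is an aldehyde carbon on a benzene ring with a cyano group meta to it. C1-C8 and C3-O6 form as two new bonds. C1-C7, C4-C3 and C8-O6 each drop to a single bond, and C7-C4 rises to a double bond.

As drawn, from left to right, this step is a hetero-Diels-Alder reaction of a diene with a heterodienophile.

The forecaster reasoned that a strong carbon-oxygen double bond and a mediocre orbital match should make the carbonyl group a poor partner for this diene. The forecaster reasoned that the cyano group should make C8 more electrophilic and help C1-C8 form. The five-membered ring should also hold the diene in its s-cis shape and spare a conformational cost. For the overall balance, the forecaster argued that trading two pi bonds for two sigma bonds should release energy. It expected less release than with an all-carbon partner since the carbonyl pi bond should be strong and conjugation with the aryl ring would be lost.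

To put numbers on this picture, unless something else is named, an energy here is an electronic energy at ωB97M-V/def2-TZVP on geometries from B3LYP-D3(BJ)/def2-SVP in the gas phase and a barrier is counted from the separated molecules. The path computed for this step runs through the exo saddle point, though the endo one is lower in energy. The calculation arrives at a barrier that comes to 21.9 kcal/mol in electronic energy above the separated molecules at ωB97M-V/def2-TZVP//B3LYP-D3(BJ)/def2-SVP in the gas phase. For the height of the saddle point, the blind forecast of 23.0 kcal/mol for the barrier in electronic energy above the separated molecules at ωB97M-V/def2-TZVP//B3LYP-D3(BJ)/def2-SVP in the gas phase turned out 1.1 kcal/mol too high, which counts as a hit.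

Zero-point vibration enters next, with a barrier that comes to 23.4 kcal/mol in electronic energy with zero-point energy above the separated molecules at ωB97M-V/def2-TZVP//B3LYP-D3(BJ)/def2-SVP in the gas phase. Enthalpy then offers a barrier that comes to 22.7 kcal/mol in enthalpy above the separated molecules at ωB97M-V/def2-TZVP//B3LYP-D3(BJ)/def2-SVP in the gas phase.

The next quantity is the reversible work of carrying the starting molecules to the saddle point at constant temperature and pressure, and it is the one that enters the rate of a step. The first such value is a barrier that comes to 36.6 kcal/mol in free energy (harmonic, 1 atm) above the separated molecules at ωB97M-V/def2-TZVP//B3LYP-D3(BJ)/def2-SVP in the gas phase. A different treatment of the low modes yields a barrier that comes to 37.5 kcal/mol in free energy (low modes after Grimme, 1 atm) above the separated molecules at ωB97M-V/def2-TZVP//B3LYP-D3(BJ)/def2-SVP in the gas phase. Moving to the other standard state gives a barrier that comes to 34.7 kcal/mol in free energy (harmonic, 1 M) above the separated molecules at ωB97M-V/def2-TZVP//B3LYP-D3(BJ)/def2-SVP in the gas phase. With both choices in place, the value stands as a barrier that comes to 35.6 kcal/mol in free energy (low modes after Grimme, 1 M) above the separated molecules at ωB97M-V/def2-TZVP//B3LYP-D3(BJ)/def2-SVP in the gas phase.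

All of these count from the separated molecules. The two partners also form a complex at the reactant end of the path, and from that minimum one finds a barrier that comes to 28.7 kcal/mol in electronic energy above the complex of the two partners at ωB97M-V/def2-TZVP//B3LYP-D3(BJ)/def2-SVP in the gas phase. The same starting point yields a barrier that comes to 32.8 kcal/mol in free energy (harmonic, 1 M) above the complex of the two partners at ωB97M-V/def2-TZVP//B3LYP-D3(BJ)/def2-SVP in the gas phase. Counted from the complex of the two partners the barrier in electronic energy at B3LYP-D3(BJ)/def2-SVP in the gas phase is 8.6 kcal/mol higher than counted from the separated molecules. One caution: in a basis of this size each partner borrows the other's basis functions once the two are close, which lowers the complex and the transition state by a few kcal/mol against the separated molecules (basis-set superposition).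

The product end comes last. The double-zeta geometry level has a reaction energy that comes to 4.9 kcal/mol in electronic energy between the minima at the two ends of the path at B3LYP-D3(BJ)/def2-SVP in the gas phase. The triple-zeta functional has a reaction energy that comes to -0.5 kcal/mol in electronic energy between the minima at the two ends of the path at ωB97M-V/def2-TZVP//B3LYP-D3(BJ)/def2-SVP in the gas phase. The separate molecules show a reaction energy that comes to -7.3 kcal/mol in electronic energy between the separate, relaxed molecules of the two sides at ωB97M-V/def2-TZVP//B3LYP-D3(BJ)/def2-SVP in the gas phase. The blind forecast of -13.0 kcal/mol for the reaction energy in electronic energy between the separate, relaxed molecules of the two sides at ωB97M-V/def2-TZVP//B3LYP-D3(BJ)/def2-SVP in the gas phase turned out 5.7 kcal/mol too low.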